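`c1cc(-c2ccoc2)[c:4]([N:3]=[N+:8]=[N-:2])[n:7]c1>>c1cc(-c2ccoc2)[c:4]2[n:3][n:8][n:2][n:7]2c1`

`C[Si](C)(C)Cc1ccc[n:7][c:4]1[N:3]=[N+:8]=[N-:2]>>C[Si](C)(C)Cc1ccc[n:7]2[c:4]1[n:3][n:8][n:2]2`

The pair shown is made of two reactions of a single class: each time, from left to right as drawn, an azide-tetrazole ring closure.

Both members start from the same frame: a pyridine ring whose nitrogen is N7, with the azide chain N3, N8, N2 attached at C4, the ring carbon next to N7. On the left-hand side of each reaction that chain is open, with N3 bonded to C4 and the end atom N2 bonded to N8 alone; a formal plus charge stands on N8 and a formal minus charge on N2. The right-hand side of each reaction is a tetrazole fused to the pyridine ring: a five-membered ring of C4, N3, N8, N2 and N7 that shares the C4-N7 edge with the six-membered ring. The new bond is N7-N2, and it closes that ring. As drawn, no connection between two atoms is gone, and both formal charges have disappeared. C4-N3 gains double-bond character. The changed group is the substituent on the ring carbon next to C4: in the 3-furyl member a furan ring, in the (trimethylsilyl)methyl member a methylene carrying a trimethylsilyl group. On both sides of each reaction it stands there, next to C4 and on no atom whose bonds change.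

A difference of 1.0 kcal/mol or less is too close to call; above that, the lower reaction energy is the more negative or less positive one; at neither level is a structure relaxed again: reactants and products stand as optimised at B3LYP-D3(BJ)/def2-SVP; both reaction energies are defined alike: the difference between the reactant and the product, each at its lowest located minimum, with the left-hand side subtracted; neither the kind of energy nor the medium changes: each number is an electronic reaction energy in the gas phase.

For the reaction energy at B3LYP-D3(BJ)/def2-SVP the calculation returns -2.3 kcal/mol for the 3-furyl member and -0.9 kcal/mol for the (trimethylsilyl)methyl member; the two differ by 1.4 kcal/mol, with the 3-furyl member the lower.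

The reaction energies at B3LYP-D3(BJ)/def2-TZVP are -2.2 kcal/mol (the 3-furyl member) and -0.8 kcal/mol (the (trimethylsilyl)methyl member); the difference comes to 1.4 kcal/mol, and the lower value belongs to the 3-furyl member.

The difference, the (trimethylsilyl)methyl member's reaction energy less the 3-furyl member's, is what a formal exchange would cost or give: the (trimethylsilyl)methyl member's reaction forwards together with the 3-furyl member's backwards.

From B3LYP-D3(BJ)/def2-SVP to B3LYP-D3(BJ)/def2-TZVP, +0.1 kcal/mol is the shift of the 3-furyl member's reaction energy and +0.1 kcal/mol that of the (trimethylsilyl)methyl member's: the difference stays at +1.4 kcal/mol, the same to the tenth.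

Within the class (447 counted pairs from 391 reactions), 0.1 kcal/mol is the median size of a difference's change, 0.1 kcal/mol that of a reaction energy's shift; in eight pairs out of ten the change is 0.3 kcal/mol or less; ranking is possible at B3LYP-D3(BJ)/def2-SVP for 162 pairs: at B3LYP-D3(BJ)/def2-TZVP the ranking comes out the same in 153, opposite in none, too close to call in 9; this pair was itself counted for the class.

Looking ahead to the next pair of this class, the difference at B3LYP-D3(BJ)/def2-TZVP can be put equal to the one at B3LYP-D3(BJ)/def2-SVP, a rule that is off by 0.3 kcal/mol or less eight times out of ten; the ranking is kept in 153 of 162 ranked pairs; for a single reaction energy the median shift, 0.1 kcal/mol, is not above the 0.1 kcal/mol by which a difference changes; what is measured is the change of level, not the error of either level.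

In this pair the difference is the same to the tenth at both settings, within the rule's 0.3 kcal/mol; the 3-furyl member stays the lower member, at B3LYP-D3(BJ)/def2-SVP and at B3LYP-D3(BJ)/def2-TZVP.

How often such an estimate holds was counted on some computed cases of the class; for further cases it may hold less often.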